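In `CC(=O)[CH:1]=[N+:7]=[N-:8].CN(C)[CH:6]=[CH2:2]>>CC(=O)[C@@H:1]1[N:7]=[N:8][C@H:6](N(C)C)[CH2:2]1`, nothing is drawn as broken outright, and the bonds to be made are C1-C2 and N8-C6. The step drawn here, read from left to right, is a 1,3-dipolar cycloaddition of a diazo compound to an alkene. The diazo compound `CC(=O)[CH:1]=[N+:7]=[N-:8]` offers a three-atom chain of C1, N7 and N8. C1 carries one hydrogen and an acetyl group, whose carbonyl carbon is bonded directly to C1. N7 bears the formal positive charge and the terminal N8 the formal negative charge. The alkene `[CH2:2]=[CH:6]N(C)C` offers two carbons: C6 carries one hydrogen and, through its nitrogen, a dimethylamino group, and C2 is a methylene end with two hydrogens. The product `CC(=O)[C@H:1]1[CH2:2][C@@H:6](N(C)C)[N:8]=[N:7]1` is a single neutral molecule, a five-membered ring that runs C1, N7, N8, C6, C2 and back to C1. The new bond C1-C2 joins the carbon bearing the acetyl group to the methylene end. The new bond N8-C6 joins the terminal nitrogen to the carbon bearing the dimethylamino group. C1-N7 drops to a single bond, and C2-C6 drops to a single bond. N7 and N8 carry no formal charge in the ring. C2 is now a ring methylene between C1 and C6, both of which are stereocentres as drawn, each with one hydrogen. One set of geometries, optimised at B3LYP-D3(BJ)/def2-SVP, serves both levels; all energies are electronic energies in the gas phase; a reaction energy is the difference between the separate, relaxed molecules of the two sides. The reaction energy of this step is -23.3 kcal/mol at B3LYP-D3(BJ)/def2-SVP, -28.6 kcal/mol at ωB97M-V/def2-TZVP; the shift is -5.3 kcal/mol. For this class (719 counted steps), the shift has its median at -5.9 kcal/mol; -7.4 kcal/mol to -4.4 kcal/mol holds eight of ten; this step is among those counted and lies inside that span. Given a further step of the class, take 5.9 kcal/mol off its reaction energy at B3LYP-D3(BJ)/def2-SVP to estimate the one at ωB97M-V/def2-TZVP; 1.5 kcal/mol is the margin (how far that span reaches from its median); the margin tells how well the one level can stand in for the other in this class, not how accurate either is. On this step: -23.3 kcal/mol less 5.9 kcal/mol gives -29.2 kcal/mol; the calculation at ωB97M-V/def2-TZVP has -28.6 kcal/mol; the difference, 0.6 kcal/mol, is inside the margin.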